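What is the barrier of this step in two kinds of calculation, and what do I allow for on a next step of its kind?

Begin with the bonds that have to be made and broken in `O=C(c1ccccc1)[CH2:2][CH2:6][O:5][CH:8]=[O:1]>>[OH:1][CH:8]=[O:5].O=C(c1ccccc1)[CH:2]=[CH2:6]`: H2-O1 has to form, while H2-C2 and C6-O5 have to break. As drawn, from left to right, this step is an ester pyrolysis (syn elimination of an acid from a carboxylic or carbonic ester).

Now take the reactant atom by atom. The ester `[O:1]=[CH:8][O:5][CH2:6][CH2:2]C(=O)c1ccccc1` is a formate whose alcohol part carries a phenyl ketone. Its open chain runs from the ketone carbon through C2 and C6 to O5, then on to C8 and O1. C2 is a methylene carbon directly beside the ketone carbonyl: it bears H2, a second hydrogen, the ketone carbon and C6. C6 is another methylene carbon, bonded to C2 and to the ester oxygen O5. C8 is the formyl carbon: it bears one hydrogen, a single bond to O5 and a double bond to O1. The phenyl ring and the ketone oxygen stand outside the set of atoms whose bonds change.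

The hydrogen that moves is H2: C2 gives it up and O1, the formyl oxygen, takes it. The bond that releases the acid is C6-O5. At the saddle point the reacting atoms H2, C2, C6, O5, C8 and O1 form a ring of six atoms.

Two molecules come out. The acid `[O:5]=[CH:8][OH:1]`, formic acid, has O1 as its hydroxyl oxygen bearing H2, with a double bond from C8 to O5. The ketone `[CH2:6]=[CH:2]C(=O)c1ccccc1`, phenyl vinyl ketone, has a new double bond between C2 and C6, with C2 bearing one hydrogen and C6 two.

Geometries from B3LYP-D3(BJ)/def2-SVP; on them electronic energies in the gas phase, barriers from the reactant at its lowest located minimum. At B3LYP-D3(BJ)/def2-SVP this step's barrier is 40.5 kcal/mol, at B3LYP-D3(BJ)/def2-TZVP 40.9 kcal/mol: a move by +0.4 kcal/mol. Of its class 95 steps are computed alike: for them that move has a median of -1.0 kcal/mol, and eight of ten lie between -1.9 kcal/mol and 0.0 kcal/mol: this step lies over the upper end of that span. A next step of this class computed alike: its barrier at B3LYP-D3(BJ)/def2-SVP plus the class's median, give or take 1.0 kcal/mol, is what to expect at B3LYP-D3(BJ)/def2-TZVP: it held in eight of ten or more of these steps. On this step itself 40.5 kcal/mol with the median added gives 39.5 kcal/mol, 1.4 kcal/mol from the 40.9 kcal/mol at B3LYP-D3(BJ)/def2-TZVP: outside that allowance; taken as it is, the barrier at B3LYP-D3(BJ)/def2-SVP misses that at B3LYP-D3(BJ)/def2-TZVP by 0.4 kcal/mol; this step is itself among the 95 steps counted.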